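`CC[C:4](=[C:1]=[O:5])[C:3](C)=[O:7].CS(=O)(=O)/[N:10]=[CH:2]/C>>CC[C:4]1=[C:3](C)[O:7][C@@H:2](C)[N:10](S(C)(=O)=O)[C:1]1=[O:5]`

`C[C:3](=[O:7])[C:4](C(F)F)=[C:1]=[O:5].CS(=O)(=O)/[N:10]=[CH:2]/C>>CS(=O)(=O)[N:10]1[C:1](=[O:5])[C:4](C(F)F)=[C:3](C)[O:7][C@@H:2]1C`

Taken from left to right as drawn, the one reaction is a [4+2] cycloaddition of an alpha-oxoketene with an imine to a 2,3-dihydro-1,3-oxazin-4-one and so is the other.

Note to self: the imine partner is the same in both reactions, and so is the set of labelled atoms that react. In the ethyl member and in the difluoromethyl member alike, the left-hand side holds two separate molecules. One is the alpha-oxoketene: C4 is bonded to the ketene carbon C1, which carries O5, and to C3, which carries a methyl group and O7. The other is the imine, with a methyl group on C2 and a methylsulfonyl group on N10. The right-hand side holds one molecule, a six-membered ring running C1, C4, C3, O7, C2, N10. Two bonds are new on that side: O7-C2 forms and C1-N10 forms. No link between two atoms is gone; the drawing moves double bonds. C3-C4 rises to a double bond. O7-C3 drops to a single bond. C4-C1 drops to a single bond. C2-N10 drops to a single bond.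

The one group that differs is the group on C4: an ethyl group in the ethyl member, a difluoromethyl group in the difluoromethyl member. On the left-hand side it sits on the carbon between C1 and C3. On the right-hand side it sits on that same carbon, now a ring atom. C4 is itself an atom whose bonds change, and it stands next to C1, an end of a new bond.

The four numbers rest on the structures optimised at B3LYP-D3(BJ)/def2-SVP; a reaction energy is, for both members, the difference between the separate, relaxed molecules of the two sides, left-hand side subtracted from right-hand side; reaction energies are ranked with their signs, the more negative being the lower, and not ranked at 1.0 kcal/mol or less apart; the reaction energies compared are electronic ones, for the gas phase.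

The ethyl member has a reaction energy of -29.4 kcal/mol at B3LYP/def2-SVP, the difluoromethyl member one of -31.7 kcal/mol, so that the difluoromethyl member lies 2.3 kcal/mol lower.

Taken at B3LYP-D3(BJ)/def2-SVP, the reaction energy is -39.8 kcal/mol in the ethyl member's case and -41.9 kcal/mol in the difluoromethyl member's, so that the difluoromethyl member lies 2.1 kcal/mol lower.

The difluoromethyl member's reaction energy less the ethyl member's equals the energy of an exchange on paper, in which the difluoromethyl member's reaction runs forwards and the ethyl member's backwards.

The shifts from B3LYP/def2-SVP to B3LYP-D3(BJ)/def2-SVP are -10.4 kcal/mol (the ethyl member) and -10.2 kcal/mol (the difluoromethyl member); that takes the difference from -2.3 kcal/mol to -2.1 kcal/mol: a change of 0.2 kcal/mol.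

For 40 pairs from 35 reactions of the class, by size, reaction energies shift by 10.1 kcal/mol in the median and differences change by 0.6 kcal/mol; eight in ten differences change by no more than 1.1 kcal/mol; for the 30 pairs that can be ranked at B3LYP/def2-SVP, the ranking at B3LYP-D3(BJ)/def2-SVP is the same in 27, reversed in none and too close to call in 3; that count includes this pair.

On a further pair from this class, the difference at B3LYP-D3(BJ)/def2-SVP can be put equal to the one at B3LYP/def2-SVP, a rule that is off by 1.1 kcal/mol or less eight times out of ten; of the 30 ranked pairs the ranking survives in 27; single reaction energies are shifted at least twice as much, 10.1 kcal/mol against 0.6 kcal/mol in the median; the 1.1 kcal/mol reflects how the differences scatter, not how accurate either level is.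

Held against that rule, this pair's difference changes by 0.2 kcal/mol, within the rule's 1.1 kcal/mol; the ranking is the same both times: the difluoromethyl member lies lower at B3LYP/def2-SVP and at B3LYP-D3(BJ)/def2-SVP.

How often such an estimate holds was counted on some computed cases of the class; for further cases it may hold less often.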